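`CCO[C@:6]12[C@H](S(C)(=O)=O)[C@@H](C)[C@H:8]([N:5]=[N:4]1)[N:3]=[N:1]2`

C6 carries an ethoxy group and a bond to a ring carbon that bears a methylsulfonyl group. C8 carries a hydrogen, and its carbon neighbour in the ring bears a methyl group. Two bridges of two nitrogens each span C6 and C8: one runs through N1 and N3, the other through N4 and N5, and each pair of nitrogens is joined by a double bond.

The step as drawn is `CCO[C@:6]12[C@H](S(C)(=O)=O)[C@@H](C)[C@H:8]([N:5]=[N:4]1)[N:3]=[N:1]2>>CCO[C:6]1=[N:4][N:5]=[CH:8][C@H](C)[C@H]1S(C)(=O)=O.[N:3]#[N:1]`. As drawn, from left to right, this step is a retro-Diels-Alder loss of dinitrogen from the bridged adduct of an azine and an alkene or allene.

Which bonds have to change? C6-N1 and N3-C8 break, and N1 and N3 leave as dinitrogen. C6-N4 and C8-N5 each rise to a double bond, and N5-N4 drops to a single bond.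

What can be foreseen from these structures alone? The forecaster expected the new triple bond to make the step strongly downhill, and it reasoned that the transition state should lie early. It reasoned that a leaving dinitrogen should keep the barrier down. The forecaster argued that the oxygen of the ethoxy group would stabilize charge or radical character developing at C6. It expected C8, with only its hydrogen, to give weaker help, so C6-N1 should stretch ahead of N3-C8. The forecaster concluded that one stage would carry the whole step, with a single transition state and no intermediate.

Now the calculation takes over. For what follows, energies are given in electronic energy at B3LYP-D3(BJ)/def2-SVP in the gas phase and a barrier is counted from the minimum at the reactant end of the path, unless something else is named. The bond orders are of Wiberg's kind, in the IAO basis.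

Where does the transition state lie? The transition state lies at 25% of the stretch of the path in which the bonds change. The blind forecast that the transition state would be early holds: the two breaking bonds have made 35% of their change in bond order at the transition state, on average: by that measure (under 40% early, over 60% late) it is early; where it lies on the way, in per cent of the stretch, is another measure.

How high is the climb to it? The calculation gives an 8.6 kcal/mol barrier above the minimum at the reactant end of the path, in electronic energy at ωB97M-V/def2-TZVP//B3LYP-D3(BJ)/def2-SVP in the gas phase. The path itself has a 4.9 kcal/mol barrier above the minimum at the reactant end of the path, in electronic energy at B3LYP-D3(BJ)/def2-SVP in the gas phase. The blind forecast of 25.0 kcal/mol for the barrier in electronic energy above the minimum at the reactant end of the path at B3LYP-D3(BJ)/def2-SVP in the gas phase proved 20.1 kcal/mol too high.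

The bonds to watch next are C6-N1 and N3-C8: 50% of the way along the stretch of the path in which the bonds change, the electronic energy at B3LYP-D3(BJ)/def2-SVP in the gas phase lies 3.9 kcal/mol below the minimum at the reactant end of the path; C6-N1 measures 2.06 Å (bond order 0.23), N3-C8 measures 1.94 Å (0.32).

Do the two breaking bonds change in step or in turn? C6-N1 is half changed at 31% of the stretch of the path in which the bonds change; N3-C8 is half changed at 39% of that stretch. The blind forecast that C6-N1 would change before N3-C8 along the path has the numbers leaning its way: they put C6-N1 ahead, though not by enough on every measure for a firm call.

Then the view returns to N1 and N3, where 99% of the way along the stretch of the path in which the bonds change, the electronic energy at B3LYP-D3(BJ)/def2-SVP in the gas phase lies 29.0 kcal/mol below the minimum at the reactant end of the path; C6-N1 measures 2.43 Å (bond order 0.05), N3-C8 measures 2.47 Å (0.05). At 99% of that stretch the path is not yet at its end: the energy there lies 13.4 kcal/mol above the minimum at the product end of the path. The step has a reaction energy that comes to -42.4 kcal/mol between the minima at the two ends of the path, in electronic energy at B3LYP-D3(BJ)/def2-SVP in the gas phase.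

In how many stages do the bonds change? The blind forecast that the path would run in one stage holds: along the path the bonds change in one stage.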